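Look at the step as drawn, and start with what sits on the reacting atoms: `C[Se][CH:10]=[CH2:1].C[C:9](=[O:4])[O:6][OH:7]>>C[Se][C@@H:10]1[CH2:1][O:7]1.C[C:9]([OH:4])=[O:6]`. The step drawn here, read from left to right, is an epoxidation of an alkene by a peracid (the Prilezhaev reaction). What do you see at the alkene? C10 carries a hydrogen and a methylselanyl group, bonded through selenium, and C1 is a methylene end. On the left you have that methyl vinyl selenide, `[CH2:1]=[CH:10][Se]C`, and peracetic acid, `C[C:9](=[O:4])[O:6][OH:7]`. In the peracid, C9 carries a methyl group and the carbonyl oxygen O4, and O6 links C9 to O7, which bears H7. On the right stand the epoxide `C[Se][C@@H:10]1[CH2:1][O:7]1`, a three-membered ring with the methylselanyl group on C10, and acetic acid, `C[C:9](=[O:6])[OH:4]`. Which bonds are new? C1-O7, C10-O7 and H7-O4 form. Which are gone? O7-O6 and O7-H7 break. C1-C10 drops to a single bond. At C9, you see C9-O4 drop to a single bond and O6-C9 rise to a double bond.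

Electronic energies in the gas phase are used throughout; a reaction energy is the difference between the separate, relaxed molecules of the two sides; the geometries come from B3LYP-D3(BJ)/def2-SVP and stay the same at both levels. From M06-2X/def2-TZVP to ωB97M-V/def2-TZVP this step's reaction energy goes from -50.0 kcal/mol to -46.8 kcal/mol, a shift of +3.2 kcal/mol. In this class, with 503 steps counted, the median shift is +3.1 kcal/mol, with eight of ten between +2.5 kcal/mol and +3.8 kcal/mol; among those counted, this step lies inside that span. For a further step of this class, the class's rule gives its reaction energy at ωB97M-V/def2-TZVP as the one at M06-2X/def2-TZVP plus 3.1 kcal/mol, usually to within 0.7 kcal/mol (how far the span above reaches from its median); what the margin covers is the shift's spread among the counted steps, not the error of either level. Worked on this step, -50.0 kcal/mol plus 3.1 kcal/mol makes -46.9 kcal/mol; at ωB97M-V/def2-TZVP the calculation gives -46.8 kcal/mol, a gap of 0.1 kcal/mol, inside the margin.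

How often such an estimate holds was counted on some computed cases of the class; for further cases it may hold less often.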